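Look first at the groups around the reacting atoms in `O=c1o[c:3](C(F)(F)F)[cH:5][cH:8][cH:7]1.CC(=O)[C:4]#[CH:1]>>CC(=O)[C:4]1=[CH:1][C@@:3]2(C(F)(F)F)OC(=O)[C@@H:7]1[CH:8]=[CH:5]2`. The first reactant, `O=c1[cH:7][cH:8][cH:5][c:3](C(F)(F)F)o1`, is a six-membered ring that holds one oxygen. C3 carries the trifluoromethyl group and is bonded to that ring oxygen. C7 carries a hydrogen and sits next to the ring carbonyl carbon. In the second reactant, `[CH:1]#[C:4]C(C)=O`, C4 carries the acetyl group and C1 carries a hydrogen. The new bonds are C7-C4 and C3-C1, and C8-C5 rises to a double bond, while C1-C4 drops from a triple to a double bond and C3-C5 and C7-C8 drop to single bonds.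

The step drawn here, read from left to right, is a Diels-Alder reaction of a 2-pyrone with an alkyne.

A chemist looking at this drawing wants to know two things: how high the climb is, and how much energy the step gives back. The forecaster reasoned that the flat ring would give up its delocalized stabilization as C3 and C7 pyramidalize. It reasoned that the trifluoromethyl group on C3 would drain electron density from the diene. The forecaster argued that the bridge of the product would already be felt in the transition state. It thought the acetyl group on C4 should make the alkyne a good acceptor. The forecaster concluded that the costs would outweigh that help. For the energy released, it reasoned that two strong new carbon-carbon bonds replacing two pi bonds would pay well. It expected the lost ring delocalization, the bridged framework and the trifluoromethyl group at the new bridgehead to eat into that gain.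

The level is ωB97M-V/def2-TZVP//B3LYP-D3(BJ)/def2-SVP in the gas phase and the energies are given in electronic energy, unless something else is named; a barrier is counted from the separated molecules.

The climb comes out as a barrier of 18.0 kcal/mol in electronic energy above the separated molecules at ωB97M-V/def2-TZVP//B3LYP-D3(BJ)/def2-SVP in the gas phase. The blind forecast of 27.0 kcal/mol for the barrier in electronic energy above the separated molecules at ωB97M-V/def2-TZVP//B3LYP-D3(BJ)/def2-SVP in the gas phase was 9.0 kcal/mol too high.

The next check keeps the structures and changes only the method. On the geometries optimised at B3LYP-D3(BJ)/def2-SVP, the saddle point's and those of the minima on both sides, the barrier in electronic energy above the separated molecules in the gas phase comes to 13.3 kcal/mol at B3LYP-D3(BJ)/def2-SVP, 22.3 kcal/mol at B3LYP/6-31G(d), 16.3 kcal/mol at M06-2X/6-311+G(d,p) and 18.0 kcal/mol at ωB97M-V/def2-TZVP. Now take the method behind the geometries as the reference. Set against B3LYP-D3(BJ)/def2-SVP, B3LYP/6-31G(d)//B3LYP-D3(BJ)/def2-SVP raises the barrier, counted from the separated molecules, by 9.0 kcal/mol, both in electronic energy in the gas phase. In the same comparison, set against B3LYP-D3(BJ)/def2-SVP, M06-2X/6-311+G(d,p)//B3LYP-D3(BJ)/def2-SVP raises the barrier, counted from the separated molecules, by 3.0 kcal/mol, both in electronic energy in the gas phase.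

That leaves the far side of the saddle point. The path ends with a reaction energy of -37.2 kcal/mol in electronic energy between the minima at the two ends of the path at ωB97M-V/def2-TZVP//B3LYP-D3(BJ)/def2-SVP in the gas phase. The calculation also gives a reaction energy of -32.7 kcal/mol in electronic energy between the minima at the two ends of the path at B3LYP-D3(BJ)/def2-SVP in the gas phase. The step shows a reaction energy of -46.2 kcal/mol in electronic energy between the separate, relaxed molecules of the two sides at ωB97M-V/def2-TZVP//B3LYP-D3(BJ)/def2-SVP in the gas phase. The blind forecast of -21.0 kcal/mol for the reaction energy in electronic energy between the separate, relaxed molecules of the two sides at ωB97M-V/def2-TZVP//B3LYP-D3(BJ)/def2-SVP in the gas phase was 25.2 kcal/mol too high.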